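`CCO/[CH:9]=[CH:4]\[CH2:8][O:6][CH:3]=[CH2:5]`

Six atoms make up the ring in which the bonds change: O6, C3, C5, C9, C4 and C8, in that order, with C8 joined back to O6. In the starting material, five of these six links are already bonds, and the gap lies between C5 and C9. At the transition state this ring has the shape of a boat.

The starting material is `CCO/[CH:9]=[CH:4]\[CH2:8][O:6][CH:3]=[CH2:5]`, an open chain with two ether oxygens and two alkenes. O6 stands in the middle of the reacting part. On one side it carries C3, a carbon with one hydrogen that is double-bonded to C5, the methylene end of a terminal alkene. On the other side it carries C8, a methylene carbon joined to C4. C4 and C9 are the two carbons of an internal alkene, each with one hydrogen. The ethoxy group sits on C9, and as drawn it stands on the same side of that double bond as C8. Apart from this ethoxy group, the six ring atoms carry only hydrogens.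

The reaction is `CCO/[CH:9]=[CH:4]\[CH2:8][O:6][CH:3]=[CH2:5]>>CCO[C@@H:9]([CH2:5][CH:3]=[O:6])[CH:4]=[CH2:8]`. C5-C9 forms, and O6-C8 breaks. C3-O6 rises to a double bond, and C5-C3 drops to a single bond. C8-C4 rises to a double bond, and C4-C9 drops to a single bond. No hydrogen moves, and one molecule gives one molecule.

The product is `[CH2:8]=[CH:4][C@H:9]([CH2:5][CH:3]=[O:6])OCC`. C3 is now an aldehyde carbon, with O6 as its carbonyl oxygen. C5 is a methylene group between that aldehyde carbon and C9. C9 keeps the ethoxy group and its hydrogen, and it is now a stereocentre, drawn with one defined configuration. Its other two neighbours are C5 and C4. C4 and C8 form a new terminal alkene, with C8 as its methylene end.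

This reaction's class has a card, which rests on 49 reactions of our own computing; each is, as drawn, a Claisen-type [3,3]-sigmatropic rearrangement of an allyl vinyl or allyl aryl ether, sulfide or amine, and has a path that joins its two ends; all of them are computed here along the path that passes through a boat-shaped saddle point, start from a 6-substituted allyl vinyl ether, and vary in the (Z) group on the end carbon of the allyl part. A barrier counts from the minimum at the reactant end of the path; all energies are electronic, at ωB97M-V/def2-TZVP//B3LYP-D3(BJ)/def2-SVP in the gas phase. The card's barriers have a median of 39.8 kcal/mol; eight of ten lie between 37.4 kcal/mol and 41.1 kcal/mol. The card's test on itself: each member is left out in turn and given the median of the others; the mean absolute error is 1.4 kcal/mol, and 82% of the estimates lie within two kcal/mol. Made without this reaction, the estimate is 39.8 kcal/mol. Computed for this reaction itself, the barrier is 37.2 kcal/mol. Against the card's middle eight tenths this barrier lies under the span's lower end. The estimate came out 2.6 kcal/mol too high, a miss larger than the card's mean error of 1.4 kcal/mol. At the saddle point, C5-C9 measures 2.44 Å to 2.52 Å in eight of ten of the card's reactions, 2.49 Å by the card's estimate and 2.51 Å in the calculation; O6-C8 measures 1.97 Å to 2.10 Å in eight of ten of the card's reactions, 2.03 Å by the card's estimate and 2.12 Å in the calculation. Judged by how far the bond changes have come, the transition state is central.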